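`C[C:3]1(C)[CH:1]=[CH:9][C:8](c2cccc(C#N)c2)=[CH:7][S:2]1`

Notes to self on this sulfur ring, structures before anything else. C3 is the saturated ring carbon: it carries two methyl groups and is bonded to S2. On the other side of S2 sits C7, a ring CH. C8 carries the aryl ring with its cyano group. C1 and C9 are the two ring CH atoms that link C3 to C8. That makes a six-membered ring with one sulfur in it.

The step as drawn: `C[C:3]1(C)[CH:1]=[CH:9][C:8](c2cccc(C#N)c2)=[CH:7][S:2]1>>C[C:3](C)=[CH:1]/[CH:9]=[C:8](/c1cccc(C#N)c1)[CH:7]=[S:2]`.

The bond drawn as breaking is S2-C3. Reading across the arrow, S2-C7 rises to a double bond, C3-C1 rises to a double bond and C9-C8 rises to a double bond. C1-C9 drops to a single bond, and C8-C7 drops to a single bond.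

The step drawn here, read from left to right, is a six-electron ring opening of a 2H-thiopyran, in which the bond from sulfur to the saturated ring carbon breaks, to an open-chain thiocarbonyl compound with a cis middle double bond.

The forecaster reasoned that the ring double bonds would shift in concert with the loss of S2-C3. It concluded that the path would pass through one pericyclic transition state with no intermediate, in one stage. The forecaster assumed the closed ring would be the more stable species, because the open form would carry a weak carbon-sulfur double bond. The forecaster expected a late transition state because the opening would run uphill, with S2-C3 largely stretched at the saddle. The forecaster reasoned that the weak carbon-sulfur bond would ease the stretching, but that the uphill opening would raise the saddle. It judged that these two effects would fix the barrier.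

On to the calculation. The level is B3LYP-D3(BJ)/def2-SVP in the gas phase and the energies are given in electronic energy, unless something else is named; a barrier is counted from the minimum at the reactant end of the path. Bond orders are Wiberg bond orders in the IAO basis and charges are IAO charges.

The bond to watch is S2-C3: at 3% of the stretch of the path in which the bonds change the electronic energy at B3LYP-D3(BJ)/def2-SVP in the gas phase is 5.6 kcal/mol above the minimum at the reactant end of the path, with S2-C3 at 2.01 Å (bond order 0.89).

Where does the transition state lie? The transition state lies at 73% of the stretch of the path in which the bonds change. The blind forecast that the transition state would be late holds: judged by how far the bond change has come at the transition state, 77% (under 40% early, over 60% late), the transition state is late; the per cent of the stretch says where it lies on the way, which is another measure.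

S2-C3 is the bond to read again: at 100% of the stretch of the path in which the bonds change the electronic energy at B3LYP-D3(BJ)/def2-SVP in the gas phase is 22.7 kcal/mol above the minimum at the reactant end of the path, with S2-C3 at 2.92 Å (bond order 0.09).

At 100% of that stretch the path is not yet at its end: the energy there lies 2.8 kcal/mol above the minimum at the product end of the path. The calculation gives a reaction energy of 19.9 kcal/mol in electronic energy between the minima at the two ends of the path at B3LYP-D3(BJ)/def2-SVP in the gas phase.

How high does the path climb? The saddle comes out with a barrier of 31.9 kcal/mol in electronic energy above the minimum at the reactant end of the path at ωB97M-V/def2-TZVP//B3LYP-D3(BJ)/def2-SVP in the gas phase, and with a barrier of 23.8 kcal/mol in electronic energy above the minimum at the reactant end of the path at B3LYP-D3(BJ)/def2-SVP in the gas phase. The blind forecast of 29.0 kcal/mol for the barrier in electronic energy above the minimum at the reactant end of the path at B3LYP-D3(BJ)/def2-SVP in the gas phase was 5.2 kcal/mol too high.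

As for the shape of the path, the blind forecast that the path would run in one stage holds: the path runs in one stage.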